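How high is the barrier for carrying one aromatic ring through the plane of its neighbour in this fused heterocycle? The drawing gives the starting point: `c1(F)c(Cl)cc(c(-c2[n:7][n:10]3c(n2)s[cH:1][c:3]3-[c:6]2[c:8]([Cl:2])cc(c[cH:4]2)Cl)c1)Cl` The moving part is the bond C6-C3. Atom C6 belongs to a six-membered ring bearing two chlorines, and C3 belongs to a five-membered ring holding sulfur, fused at N10 to a second five-membered ring with three nitrogens. A third aromatic ring, carrying fluorine and two chlorines, hangs from that second ring and takes no part in the motion. No bond forms or breaks: this is the passage of two joined aromatic rings through a common plane. Around C6-C3, C4 bears a hydrogen, C8 bears a chlorine, C1 bears a hydrogen and N10 belongs to a fused ring. The source of structures and energies is a neural network potential named OrbMol v2.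

The forecaster began from the five-membered ring at C3, whose exterior angles splay outward and hold its neighbours farther from the aryl ortho positions than a six-membered ring does. The clash was therefore judged much milder than in an ortho-chlorinated biphenyl. In the flat form, the chlorine on C8 was pictured pressing against the small hydrogen H1 in a moderate contact, while H4 pointed toward N10 and the lone pair of N7 beyond it in a mildly attractive one. Conjugation between the electron-rich fused ring and the aryl ring was counted as a further reward for flattening. The chlorine still seemed large enough to keep the minimum clearly twisted, perhaps a little further because its lone pairs repelled the ring π cloud and the nitrogen side. The barrier was then reckoned as small: chlorine-hydrogen strain plus in-plane angle bending, minus the gained conjugation and the favourable H4 contact, with the ring angles at C3 and C6 opening in the flat form.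

The potential was fitted to ωB97M-V in def2-TZVPD. At the top of the barrier C8 faces C1 and C4 faces N10. The measure is gas-phase electronic energy, from the first minimum. The passage has a barrier of 2.4 kcal/mol. The path was traced from a single initial conformer. The end lies at 0.3 kcal/mol against the start, which counts as level. The forecast of 2.5 kcal/mol for the barrier proved 0.1 kcal/mol too high. The geometry along the passage completes the account. The angle between the two ring planes reads 1° at the top of the barrier, against about 40° in the starting form and about 40° in the final form. For the twist at the start the guess stood at 46°, about 6° too wide. The torsion angle C8-C6-C3-N10 is -179° at the top of the barrier. At the top of the barrier, where C8 meets C1, Cl2···H1 is down to 2.39 Å. Where C4 passes N10, H4···N7 closes to 2.06 Å at the top of the barrier. At the top of the barrier the angle C6-C3-N10 comes to 122°; it is 120° in the starting form and 120° in the final form. In the starting form C6-C3 is 1.47 Å, at the top of the barrier 1.48 Å, in the final form 1.47 Å. Only this passage was computed, not the one that brings C8 past N10.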